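`C[C:9](=O)[O:6]/[CH:7]=[CH:4]\[CH:3]=[N:1]\c1ccc(C(F)(F)F)cc1`

The reactant carries an acetyl group on O6: C9 bears a methyl group and a carbonyl oxygen, and its third link runs to O6. O6 sits on C7, which is joined by a double bond to C4. C4 is joined by a single bond to C3, and C3 by a double bond to N1. N1 carries a benzene ring with a trifluoromethyl group para to it. A chain of five atoms, from O6 through C7, C4 and C3 to N1, therefore links the oxygen that holds the acetyl group to the nitrogen. Neither side of the step has a formal charge. The step as drawn is `C[C:9](=O)[O:6]/[CH:7]=[CH:4]\[CH:3]=[N:1]\c1ccc(C(F)(F)F)cc1>>C[C:9](=O)[N:1](c1ccc(C(F)(F)F)cc1)/[CH:3]=[CH:4]\[CH:7]=[O:6]`. As drawn, from left to right, this step is a 1,5-shift of an acyl group from oxygen to nitrogen. The new bond is N1-C9, and O6-C9 breaks. In the drawn product, C3-C4 rises to a double bond and C7-O6 rises to a double bond. N1-C3 drops to a single bond and C4-C7 drops to a single bond. N1 now carries the acetyl group, the benzene ring and C3, and C7 has become an aldehyde carbon.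

The saddle point and the minima on both sides were optimised at B3LYP-D3(BJ)/def2-SVP; ωB97X-D/def2-SVP and ωB97M-V/def2-TZVP are single points on those structures. How high is the barrier at the level of the geometry? What does each of the two single points give for this saddle point? Energies are given in electronic energy at B3LYP-D3(BJ)/def2-SVP in the gas phase, unless something else is named, and a barrier is counted from the reactant at its lowest located minimum. The step has a barrier of 13.5 kcal/mol in electronic energy above the reactant at its lowest located minimum at B3LYP-D3(BJ)/def2-SVP in the gas phase. The first single point gives a barrier of 14.6 kcal/mol in electronic energy above the reactant at its lowest located minimum at ωB97X-D/def2-SVP//B3LYP-D3(BJ)/def2-SVP in the gas phase. The second yields a barrier of 16.5 kcal/mol in electronic energy above the reactant at its lowest located minimum at ωB97M-V/def2-TZVP//B3LYP-D3(BJ)/def2-SVP in the gas phase.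

Now the energy between the two sides of the step. The level of the geometry gives a -0.9 kcal/mol reaction energy in electronic energy between the separate, relaxed molecules of the two sides at B3LYP-D3(BJ)/def2-SVP in the gas phase. Next comes a -2.4 kcal/mol reaction energy in electronic energy between the separate, relaxed molecules of the two sides at ωB97X-D/def2-SVP//B3LYP-D3(BJ)/def2-SVP in the gas phase. The remaining single point yields a 0.0 kcal/mol reaction energy in electronic energy between the separate, relaxed molecules of the two sides at ωB97M-V/def2-TZVP//B3LYP-D3(BJ)/def2-SVP in the gas phase.

The shift against the level of the geometry remains to be stated. Set against B3LYP-D3(BJ)/def2-SVP, ωB97M-V/def2-TZVP//B3LYP-D3(BJ)/def2-SVP raises the barrier, counted from the reactant at its lowest located minimum, by 3.0 kcal/mol, both in electronic energy in the gas phase.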